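`COC(=O)[c:7]1c(=O)o[cH:6][cH:2][cH:5]1.COC(=O)O[CH:8]=[CH2:3]`

A methyl ester group sits on C7 and the ring oxygen on C6 in `COC(=O)[c:7]1c(=O)o[cH:6][cH:2][cH:5]1.COC(=O)O[CH:8]=[CH2:3]>>COC(=O)O[C@@H:8]1[C@@:7]2(C(=O)OC)C(=O)O[C@H:6]([CH:2]=[CH:5]2)[CH2:3]1`, and a methyl carbonate group, attached through oxygen, sits on C8. As drawn, from left to right, this step is a Diels-Alder reaction of a 2-pyrone with an alkene. The pyrone `COC(=O)[c:7]1c(=O)o[cH:6][cH:2][cH:5]1` is a six-membered lactone. C7 is bonded to the ring carbonyl carbon as well as to its ester group, and C6 is bonded to the ring oxygen and carries one hydrogen. C5 and C2, the two atoms between them, carry one hydrogen apiece. As drawn, C7-C5 and C2-C6 are the two carbon-carbon double bonds of the ring, and C5-C2 is the single bond joining them. The alkene `COC(=O)O[CH:8]=[CH2:3]` is methyl vinyl carbonate: C8 carries one hydrogen and the carbonate oxygen, and C3 is its unsubstituted methylene end. Two bonds form in this step: C7-C8 joins the ester-bearing ring carbon to the carbonate-bearing alkene carbon, and C6-C3 joins the ring carbon next to the ring oxygen to the methylene end. C8-C3 drops to a single bond. C7-C5 and C2-C6 drop to single bonds, and C5-C2 rises to a double bond. In the product `COC(=O)O[C@@H:8]1[C@@:7]2(C(=O)OC)C(=O)O[C@H:6]([CH:2]=[CH:5]2)[CH2:3]1`, a new six-membered carbon ring runs through C7, C8, C3, C6, C2 and C5, and the lactone unit bridges C7 and C6. C7 now bears the ester group and the lactone carbonyl carbon, C6 bears one hydrogen and the lactone oxygen, C8 bears one hydrogen and the carbonate oxygen, and C3 is a methylene group between C8 and C6. Counted from the separated molecules: electronic energies, gas phase, geometries from B3LYP-D3(BJ)/def2-SVP throughout. At B3LYP-D3(BJ)/def2-SVP this step's barrier is 9.3 kcal/mol, at ωB97M-V/def2-TZVP 15.5 kcal/mol: a move by +6.2 kcal/mol. In its class, 36 steps computed alike, the same change comes to +4.8 kcal/mol in the median and to between +3.9 kcal/mol and +6.6 kcal/mol in eight of ten: this step lies inside that span. In eight of ten or more of these steps the class's median, added to the barrier at B3LYP-D3(BJ)/def2-SVP, gave the barrier at ωB97M-V/def2-TZVP to within 1.8 kcal/mol: on a next step of the class computed alike allow for that much. This step's own sum, 14.1 kcal/mol, misses its barrier at ωB97M-V/def2-TZVP by 1.4 kcal/mol: within the allowance; taken as it is, the barrier at B3LYP-D3(BJ)/def2-SVP misses that at ωB97M-V/def2-TZVP by 6.2 kcal/mol; this step is itself among the 36 steps counted.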